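How high is the barrier between this radical and its new ring? The structures have to be read with care before that question can be answered. The step as drawn is `N(C(=O)N(c1nnc(C)c[c:3]1)C[CH:4]=[CH2:7])C(=O)c1c(cccc1F)F>>c1ccc(F)c(C(=O)NC(N2c3[c:3](cc(C)nn3)[C@@H:4](C2)[CH2:7])=O)c1F`. As drawn, the step is a closure of a five-membered ring by an aryl radical onto an allyl group.

The radical centre is C3, on a six-membered ring with two adjacent nitrogens and a methyl group. The ring carbon next to C3 bears a nitrogen, and that nitrogen carries two groups: the allyl chain and a urea unit capped by a difluorobenzoyl group. Neither the methyl group nor the urea unit stands on a reacting atom; C4 bears the methylene that links it to the nitrogen. One bond forms, C4-C3. The allyl double bond, C7-C4, becomes single, and C7, the terminal methylene, carries the radical in the product.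

What has to be known before an energy means anything? How far apart are C4 and C3 at the saddle point, and what has happened to C7-C4 there? The transition state has a C4-C3 length of 2.31 Å at the transition state and C7-C4 measuring 1.34 Å at the saddle point. The second figure needs the other two pictures beside it. The reactant has C7-C4 of length 1.32 Å at the reactant end of the path. The product has C4-C3 measuring 1.51 Å at the path's product end and C7-C4 measuring 1.48 Å in the path's last minimum.

Geometry gives no height. Now the energies: the measure is gas-phase electronic energy, from the minimum on the reactant side. Behind both geometries and energies stands OrbMol v2 (a neural network potential). What, then, does the reactant have to climb? The calculation finds a barrier of 2.3 kcal/mol. And where does the step finish? It comes with a reaction energy of -35.0 kcal/mol between the minima at either end. A single initial conformer lies behind the barrier. The potential approximates ωB97M-V/def2-TZVPD.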